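The question: how high is the barrier of the step below, and what does that height depend on among the kind of energy and the starting point of the count?

The step is `N#CC[C:1](CC#N)=[S+:8][O-:3].C[C:2]#[C:6]CO>>C[C:2]1=[C:6](CO)[O:3][S:8][C:1]1(CC#N)CC#N`. C1 carries two cyanomethyl groups and is drawn double to S8, which bears the formal positive charge and is joined to O3, which bears the formal negative charge. C2 carries a methyl group, C6 a hydroxymethyl group, and C2-C6 is drawn as a triple bond. Two bonds form, C1-C2 and O3-C6, while C1-S8 drops to a single bond and C2-C6 to a double bond. The drawn product holds a ring of five atoms. The step drawn here, read from left to right, is a 1,3-dipolar cycloaddition of a sulfine (a thiocarbonyl oxide) to an alkyne.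

How high does the saddle point stand? Does that height stay put when the kind of energy changes? And what happens to it when the count begins somewhere else?

For the height itself, here the level is ωB97M-V/def2-TZVP//B3LYP-D3(BJ)/def2-SVP in the gas phase, energies are told in electronic energy and a barrier is measured from the separated molecules, save where something else is named. The calculation places the saddle point at a 20.3 kcal/mol barrier above the separated molecules, in electronic energy at ωB97M-V/def2-TZVP//B3LYP-D3(BJ)/def2-SVP in the gas phase. Zero-point energy brings a 21.7 kcal/mol barrier above the separated molecules, in electronic energy with zero-point energy at ωB97M-V/def2-TZVP//B3LYP-D3(BJ)/def2-SVP in the gas phase. Enthalpy comes next, with a 20.7 kcal/mol barrier above the separated molecules, in enthalpy at ωB97M-V/def2-TZVP//B3LYP-D3(BJ)/def2-SVP in the gas phase. The harmonic free energy gives a 37.1 kcal/mol barrier above the separated molecules, in free energy (harmonic, 1 atm) at ωB97M-V/def2-TZVP//B3LYP-D3(BJ)/def2-SVP in the gas phase. For comparison, at B3LYP-D3(BJ)/def2-SVP in the gas phase, free energy (harmonic, 1 atm) in place of electronic energy raises the barrier, counted from the separated molecules, by 16.8 kcal/mol.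

The treatment of low modes after Grimme gives each vibration an entropy between that of a harmonic oscillator and that of a free rotor, the softer the vibration the closer to the rotor, while zero-point energy and enthalpy stay harmonic. This treatment arrives at a 36.6 kcal/mol barrier above the separated molecules, in free energy (low modes after Grimme, 1 atm) at ωB97M-V/def2-TZVP//B3LYP-D3(BJ)/def2-SVP in the gas phase. The standard state is the remaining choice, and the harmonic treatment then has a 35.2 kcal/mol barrier above the separated molecules, in free energy (harmonic, 1 M) at ωB97M-V/def2-TZVP//B3LYP-D3(BJ)/def2-SVP in the gas phase. The treatment of low modes has a 34.7 kcal/mol barrier above the separated molecules, in free energy (low modes after Grimme, 1 M) at ωB97M-V/def2-TZVP//B3LYP-D3(BJ)/def2-SVP in the gas phase.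

From where is the barrier counted? The two partners also form a complex, and the count can start there. From that zero the saddle point has a 29.5 kcal/mol barrier above the complex of the two partners, in electronic energy at ωB97M-V/def2-TZVP//B3LYP-D3(BJ)/def2-SVP in the gas phase. The same zero yields a 31.2 kcal/mol barrier above the complex of the two partners, in free energy (low modes after Grimme, 1 M) at ωB97M-V/def2-TZVP//B3LYP-D3(BJ)/def2-SVP in the gas phase. Counted from the complex of the two partners the barrier in electronic energy at B3LYP-D3(BJ)/def2-SVP in the gas phase is 14.1 kcal/mol higher than counted from the separated molecules. One caution: in a basis of this size each partner borrows the other's basis functions once the two are close, which lowers the complex and the transition state by a few kcal/mol against the separated molecules (basis-set superposition).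

Where does the step lead? The step shows a reaction energy of -49.8 kcal/mol between the minima at the two ends of the path, in electronic energy at B3LYP-D3(BJ)/def2-SVP in the gas phase. It shows a reaction energy of -44.2 kcal/mol between the minima at the two ends of the path, in electronic energy at ωB97M-V/def2-TZVP//B3LYP-D3(BJ)/def2-SVP in the gas phase.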